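`C#[C:2][CH2:4][N:7](N)C(C)=O`

Next to the reacting carbon C4 of `C#[C:2][CH2:4][N:7](N)C(C)=O` stand an ethynyl group, bound through its inner carbon C2, and the nitrogen N7, which bears an amino group and an acetyl group; the step as drawn is `C#[C:2][CH2:4][N:7](N)C(C)=O>>[H]/[C-:4]=[N+:7](\N)C(C)=O.C#[CH:2]`. A class here gathers steps in which the same bonds change; in this step a carbon-hydrogen bond forms, a carbon-carbon bond breaks, a carbon-hydrogen bond breaks and a carbon-nitrogen single bond becomes a double bond; its fellow members are steps that start from one molecule, from two public data sets, recomputed here. For the class it counts which bonds change and which of them share an atom, nothing else in the molecule; no member has more than 10 non-hydrogen atoms.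

The reactant is one neutral molecule with no ring. C4 is a methylene carbon, and H4 is one of its two hydrogens. C2 carries no hydrogen and is triply bonded to the terminal carbon of the ethynyl group, which carries one. N7 carries no hydrogen either, and the carbonyl carbon of the acetyl group is bonded directly to it. Two bonds at C4 break, C4-H4 and C4-C2, and C2-H4 forms. At the saddle point C2, H4 and C4 form a three-membered ring, with N7 outside it. C4-N7 rises to a double bond. Two molecules result from the one. In acetylene, `C#[CH:2]`, C2 now bears the former H4. In `[H]/[C-:4]=[N+:7](\N)C(C)=O`, the new double bond joins C4, which bears one hydrogen and a formal negative charge, to N7, which bears a formal positive charge.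

One level throughout, B3LYP-D3(BJ)/def2-SVP, gas phase, geometries and harmonic frequencies included; in this class one molecule passes through the saddle point; each barrier is taken from the minimum at the reactant end of the path. No vibration is ever at rest; what all of them keep at absolute zero is the zero-point energy, and its change enters the barrier. The electronic barrier of this step, 89.6 kcal/mol, becomes 84.2 kcal/mol with zero-point energy: the correction amounts to -5.4 kcal/mol. Over 89 counted steps of the class: a median correction of -5.0 kcal/mol, -5.6 kcal/mol to -4.2 kcal/mol for four in five; this step's correction lies inside that range. For a further step of the class: its electronic barrier less 5.0 kcal/mol, margin 0.8 kcal/mol: enough in at least four of five counted steps. Tried on this step: 89.6 kcal/mol with 5.0 kcal/mol taken off comes to 84.6 kcal/mol; the calculation gives 84.2 kcal/mol: 0.4 kcal/mol off, inside the margin.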